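`CCC/[C:5](=[N:6]\C)[C:3](C)=[N+:1]=[N-:8]`

Bond to make: N6-N8, and it closes the ring. The other changes are shifts of bond order, and bond orders are Wiberg bond orders in the IAO basis, at B3LYP-D3(BJ)/def2-SVP. C5-C3 gains double-bond character, and N6-C5 and N1-C3 each drop to a single bond. N1 and N8 stay joined to each other from start to finish, and no bond has to break outright. Written out for the propyl member, the step is `CCC/[C:5](=[N:6]\C)[C:3](C)=[N+:1]=[N-:8]>>CCC[c:5]1[n:6](C)[n:8][n:1][c:3]1C`. This is one molecule turning into one molecule: no second partner comes in, and every atom of the new ring already stands in the open chain.

Walk along that chain in the reactant, `CCC/[C:5](=[N:6]\C)[C:3](C)=[N+:1]=[N-:8]`. N8 is the terminal nitrogen of the diazo group, N1 is its inner nitrogen, C3 is the diazo carbon, C5 is the imine carbon and N6 is the imine nitrogen. N8 and N6 are the two ends of the chain, and the new bond joins them. As drawn, N8 carries a formal negative charge and N1 a formal positive charge. N6 and C3 each carry a methyl group in every member. The drawn product, `CCCc1c(C)nnn1C`, has a five-membered ring of three nitrogens and two carbons, and it is drawn with formal charges nowhere.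

What varies is the group on C5, and nothing else. C5 is bonded to N6, one of the two ends of the new bond. Going the other way from C5, the chain runs through C3 and N1 to N8. So the varied group hangs right beside one end of the bond being made.

The five members sort by the atom attached to C5. In four of them that atom is a methylene carbon: propyl `CCC/C(=N\C)C(C)=[N+]=[N-]`, ethyl `CC/C(=N\C)C(C)=[N+]=[N-]`, (trimethylsilyl)methyl `C/N=C(\C[Si](C)(C)C)C(C)=[N+]=[N-]` and methoxymethyl `C/N=C(\COC)C(C)=[N+]=[N-]`. In the tert-butyl member, `C/N=C(/C(C)=[N+]=[N-])C(C)(C)C`, that atom is a carbon bearing three methyl groups and no hydrogen. Within the methylene group of four, the next atom out differs: carbon in propyl and ethyl, silicon in (trimethylsilyl)methyl, oxygen in methoxymethyl. Propyl and ethyl differ by one carbon at the end of the chain.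

Open questions for later me. How high is the climb to the saddle point, and does that height move when the group on C5 changes? Do the reaction energies separate the members? How far apart are N6 and N8 at the saddle point, and how far has that bond come by then? Does the one member without a methylene on C5 stand apart from the other four in any of these?

Now the numbers. Unless something else is named, an energy here is an electronic energy at ωB97M-V/def2-TZVP on geometries from B3LYP-D3(BJ)/def2-SVP in the gas phase, and a barrier is counted from the reactant at its lowest located minimum. Taking a methylene carbon on C5 against the carbon with three methyl groups, the barrier in electronic energy above the reactant at its lowest located minimum at ωB97M-V/def2-TZVP//B3LYP-D3(BJ)/def2-SVP in the gas phase for the propyl member, 8.3 kcal/mol, and that for the tert-butyl member, 7.9 kcal/mol, are about the same. Going one atom out from the methylene, carbon against silicon, the barrier in electronic energy above the reactant at its lowest located minimum at ωB97M-V/def2-TZVP//B3LYP-D3(BJ)/def2-SVP in the gas phase for the ethyl member, 8.3 kcal/mol, and that for the (trimethylsilyl)methyl member, 9.0 kcal/mol, are about the same. The oxygen-bearing group has a barrier of 8.4 kcal/mol in electronic energy above the reactant at its lowest located minimum at ωB97M-V/def2-TZVP//B3LYP-D3(BJ)/def2-SVP in the gas phase for the methoxymethyl member. All of this sits inside a range of 1.1 kcal/mol between the lowest and the highest value of the barrier in electronic energy above the reactant at its lowest located minimum at ωB97M-V/def2-TZVP//B3LYP-D3(BJ)/def2-SVP in the gas phase in the series.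

Next quantity, one at a time: the reaction energy, for the closing of the open chain to the finished ring. Do the members separate here? In rising order of the reaction energy in electronic energy between the separate, relaxed molecules of the two sides at ωB97M-V/def2-TZVP//B3LYP-D3(BJ)/def2-SVP in the gas phase: the tert-butyl member, -37.8 kcal/mol; the methoxymethyl member, -33.1 kcal/mol; the propyl member, -31.3 kcal/mol, and the ethyl member, -31.0 kcal/mol, about the same; the (trimethylsilyl)methyl member, -29.9 kcal/mol.

Then the geometry of the saddle point. How far apart are the two ends of the chain there? The optimised structures have N6-N8 measuring 2.38 Å at the transition state of the propyl member, N6-N8 measuring 2.48 Å at the transition state of the tert-butyl member and N6-N8 measuring 2.37 Å at the transition state of the ethyl member. The remaining two have N6-N8 measuring 2.37 Å at the transition state of the (trimethylsilyl)methyl member and N6-N8 measuring 2.34 Å at the transition state of the methoxymethyl member.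

Bond order next. How far has the new bond come at the saddle point, counted as a share of its whole change from reactant to product? N6-N8 stands at 15% of its change in bond order at the transition state of the propyl member, and N6-N8 stands at 10% of its change in bond order at the transition state of the tert-butyl member. N6-N8 stands at 16% of its change in bond order at the transition state of the ethyl member, and N6-N8 stands at 16% of its change in bond order at the transition state of the (trimethylsilyl)methyl member. N6-N8 stands at 17% of its change in bond order at the transition state of the methoxymethyl member. Placing the saddle point on the path, the transition state is early in all five members.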